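The first thing a forecaster would weigh is the price of opening the five-membered ring, made of four nitrogen atoms and one carbon atom. The step as drawn is `C[n:7]1[n:8][n:9][c:6](-c2ccc(-c3cccc(F)c3)cc2)[n:5]1>>C[N-:7][N+:5]#[C:6]c1ccc(-c2cccc(F)c2)cc1.[N:8]#[N:9]`. As drawn, from left to right, this step is a loss of dinitrogen from a 2,5-disubstituted tetrazole to a nitrile imine. The ring carries a methyl group on N7 and, on C6, a para-linked biaryl group whose outer ring bears a fluorine atom. Two bonds break: C6-N9 and N7-N8. Atoms N8 and N9 depart as dinitrogen, while N7, N5 and C6 remain joined as a chain in the other product, with the methyl group still on N7 and the biaryl group still on C6. In the drawn product N7 bears a formal negative charge and N5 a formal positive charge, and N5 is triple-bonded to C6.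

The forecaster reasoned that the barrier would have to pay for the lost delocalization of the ring. It reasoned that the barrier would also pay for stretching that ring into a high-energy dipole. The forecaster thought that the aryl group on C6 would spread the developing charge across the dipole. It expected the methyl group on N7 to stabilize the negative end somewhat (probably a mistake, since methyl is a weak electron donor rather than an acceptor). Neither group should lower the cost dramatically. The forecaster expected C6-N9 to be the longer of the two breaking bonds at the transition state because the aryl group could absorb the change at the carbon end. It expected the carbon-nitrogen triple bond to begin forming at that same end. It expected N7-N8 to lag, supported by the nitrogen that bears the methyl group. The forecaster reasoned that both bonds would be stretched only moderately compared with full separation. It concluded that the transition state would sit centrally between reactant and products.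

How high is the climb, and what does the whole step cost? Unless something else is named, an energy here is a free energy (harmonic, 1 atm) at PBE0-D3(BJ)/def2-TZVP on geometries from B3LYP-D3(BJ)/def2-SVP in the gas phase, and a barrier is counted from the reactant at its lowest located minimum. Across the whole step the calculation reaches a reaction energy in free energy (harmonic, 1 atm) between the separate, relaxed molecules of the two sides at PBE0-D3(BJ)/def2-TZVP//B3LYP-D3(BJ)/def2-SVP in the gas phase that comes to 16.0 kcal/mol. The path runs in one stage. The climb to the saddle point is a barrier in free energy (harmonic, 1 atm) above the reactant at its lowest located minimum at PBE0-D3(BJ)/def2-TZVP//B3LYP-D3(BJ)/def2-SVP in the gas phase that comes to 45.6 kcal/mol. The blind forecast of 42.0 kcal/mol for the barrier in free energy (harmonic, 1 atm) above the reactant at its lowest located minimum at PBE0-D3(BJ)/def2-TZVP//B3LYP-D3(BJ)/def2-SVP in the gas phase was 3.6 kcal/mol too low.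

The geometry of that saddle point comes next, beginning with the carbon end of the ring. The optimised structures show C6-N9 at 1.36 Å at the reactant end of the path and C6-N9 at 1.83 Å at the transition state. The forecast of 2.05 Å for C6-N9 was 0.22 Å too long. The other breaking bond lies at the methyl-bearing nitrogen. For this bond the path runs from N7-N8 at 1.33 Å at the reactant end of the path to N7-N8 at 2.16 Å at the transition state. The forecast of 1.85 Å for N7-N8 was 0.31 Å too short.

Distances give the shape of the saddle point, and bond orders give what remains of each bond. Charges are IAO charges and bond orders are Wiberg bond orders in the IAO basis, at B3LYP-D3(BJ)/def2-SVP. The bond order of C6-N9 at the transition state, 0.50, is larger than that of N7-N8, 0.33. In the same structure the pairs that stay bonded show a C6-N5 bond order of 1.85 at the transition state and an N8-N9 bond order of 2.52. The charges can be read atom by atom, with the reactant end beside the saddle point. N7 carries 0.15 e on N7 at the reactant end of the path and -0.17 e on N7 at the transition state. C6 carries 0.17 e on C6 at the reactant end of the path and 0.10 e on C6 at the transition state. Of the departing atoms, N8 carries -0.10 e on N8 at the reactant end of the path and -0.05 e on N8 at the transition state. Its neighbour N9 carries -0.22 e on N9 at the reactant end of the path and -0.07 e on N9 at the transition state.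

How far has the step come at the saddle point? The calculation assigns the path a synchronicity of 0.91 at the transition state. C6-N9 stands at 63% of its change in bond order at the transition state, and N7-N8 stands at 75% of its change in bond order. The forecast that C6-N9 would be the longer bond and that N7-N8 would lag does not hold. On average the two breaking bonds stand at 69% of their change in bond order. The blind forecast that the transition state would be central does not hold: this is a late transition state. For steps of this kind the more reliable ωB97M-V/def2-TZVP puts the reaction energy about 4 kcal/mol lower than PBE0-D3(BJ)/def2-TZVP does, which would make it about +12 kcal/mol in free energy for this step.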